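Which bonds have to be made and broken in `CC(C)c1ccccc1-[c:4]1[n:9][n:6][n:7](C)[n:2]1>>CC(C)c1ccccc1[C:4]#[N+:2][N-:7]C.[N:9]#[N:6]`? As drawn, from left to right, this step is a loss of dinitrogen from a 2,5-disubstituted tetrazole to a nitrile imine.

Read the labels round the reactant and you have the answer. You are looking at a tetrazole, a five-membered ring of one carbon and four nitrogens, and the ring runs C4, N9, N6, N7, N2 and back to C4. What sits on those atoms? C4 carries a benzene ring, and that benzene ring has an isopropyl group on the carbon next to the one joined to C4. N7 carries a methyl group. N9, N6 and N2 carry no substituent at all.

Now, which bonds go? Two of them: C4-N9 breaks and N7-N6 breaks. Those two bonds are the ones that tie the pair N9 and N6 to the remaining ring atoms, so that pair leaves as one unit. Does a bond form between atoms that were apart in the ring? No: every bond in the two products joins atoms that are already neighbours in the tetrazole.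

So what is new in the products? The ring is gone, and C4, N2 and N7 make up an open chain. C4-N2 is a triple bond there, with C4 bearing the aryl group, N2 a formal plus charge and N7 a formal minus charge along with its methyl group. N6-N9 is a triple bond as well, in free dinitrogen. And the charges? The reactant as drawn has none, and the two formal charges of the chain cancel.

Gas phase, electronic energies, barriers from the minimum at the reactant end of the path; the geometries come from B3LYP-D3(BJ)/def2-SVP. This step's barrier is 42.1 kcal/mol at B3LYP-D3(BJ)/def2-SVP and 49.3 kcal/mol at ωB97M-V/def2-TZVP: it moves by +7.2 kcal/mol. Over 55 steps of the class, computed alike, that change has a median of +7.6 kcal/mol; its middle eight tenths run from +7.3 kcal/mol to +7.9 kcal/mol: this step lies under the lower end of that span. Add the class's median to a barrier at B3LYP-D3(BJ)/def2-SVP: in eight of ten or more of these steps the sum lay within 0.3 kcal/mol of the barrier at ωB97M-V/def2-TZVP; on a next step of the class allow for as much. For this step the sum is 49.7 kcal/mol and the barrier at ωB97M-V/def2-TZVP 49.3 kcal/mol: 0.4 kcal/mol apart, outside the allowance; without the median added the miss is 7.2 kcal/mol; this step is one of the 55 steps counted.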